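How high is the barrier of the step `COC(=O)[CH:5]=[N+:7]=[N-:3].O=C(C(F)(F)F)[C:8]1=[CH:2]CCC1>>COC(=O)[C@@H:5]1[N:7]=[N:3][C@H:2]2CCC[C@@:8]12C(=O)C(F)(F)F` at each level applied to one set of structures, and what reaction energy goes with each?

Two new bonds have to form: C5-C8 forms between the diazo carbon and the ring carbon that bears the ketone carbonyl with its trifluoromethyl group, and N3-C2 forms between the terminal nitrogen and the other alkene carbon of the ring. No bond is drawn as breaking outright: C5-N7 drops to a single bond, C8-C2 drops to a single bond, and N7-N3 is drawn double on both sides. C5 keeps its ester group. The product holds a new five-membered ring of C5, N7, N3, C2 and C8, which shares C2 and C8 with the original carbon ring. The step drawn here, read from left to right, is a 1,3-dipolar cycloaddition of a diazo compound to an alkene.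

At the saddle point the reacting atoms form a ring of five atoms. That saddle point and the minima on both sides were optimised at B3LYP-D3(BJ)/def2-SVP, and every other level here is a single point on those structures. How high does the saddle point stand, and how far does the number differ from level to level?

The level is B3LYP-D3(BJ)/def2-SVP in the gas phase, the energies are given in electronic energy and a barrier is counted from the separated molecules, unless something else is named. For the geometry's own level, the calculation gives a barrier of 11.7 kcal/mol above the separated molecules, in electronic energy at B3LYP-D3(BJ)/def2-SVP in the gas phase. The step as a whole comes to a reaction energy of -25.2 kcal/mol between the separate, relaxed molecules of the two sides, in electronic energy at B3LYP-D3(BJ)/def2-SVP in the gas phase.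

Next comes the same basis set with the dispersion term left out. This single point yields a barrier of 23.6 kcal/mol above the separated molecules, in electronic energy at B3LYP/def2-SVP//B3LYP-D3(BJ)/def2-SVP in the gas phase. For the whole step it has a reaction energy of -14.1 kcal/mol between the separate, relaxed molecules of the two sides, in electronic energy at B3LYP/def2-SVP//B3LYP-D3(BJ)/def2-SVP in the gas phase. At B3LYP-D3(BJ)/def2-SVP, in electronic energy, the D3(BJ) dispersion term lowers the barrier, counted from the separated molecules, by 11.9 kcal/mol.

Two further levels change the functional and the basis set at once. The first of them returns a barrier of 16.5 kcal/mol above the separated molecules, in electronic energy at PBE0-D3(BJ)/def2-TZVP//B3LYP-D3(BJ)/def2-SVP in the gas phase. Its figure for the whole step is a reaction energy of -26.9 kcal/mol between the separate, relaxed molecules of the two sides, in electronic energy at PBE0-D3(BJ)/def2-TZVP//B3LYP-D3(BJ)/def2-SVP in the gas phase. In electronic energy in the gas phase, the change from B3LYP-D3(BJ)/def2-SVP to PBE0-D3(BJ)/def2-TZVP//B3LYP-D3(BJ)/def2-SVP raises the barrier, counted from the separated molecules, by 4.8 kcal/mol.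

The second of them returns a barrier of 19.8 kcal/mol above the separated molecules, in electronic energy at M06-2X/def2-TZVP//B3LYP-D3(BJ)/def2-SVP in the gas phase. Its figure for the whole step is a reaction energy of -25.4 kcal/mol between the separate, relaxed molecules of the two sides, in electronic energy at M06-2X/def2-TZVP//B3LYP-D3(BJ)/def2-SVP in the gas phase. In electronic energy in the gas phase, the change from B3LYP-D3(BJ)/def2-SVP to M06-2X/def2-TZVP//B3LYP-D3(BJ)/def2-SVP raises the barrier, counted from the separated molecules, by 8.1 kcal/mol.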